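`C1CC1[C:1]#[N+:9][O-:5].Cl[CH:3]=[CH2:4]`

Five atoms make up the ring in which the bonds change: C1, N9, O5, C3 and C4. I write the reaction down as drawn: `C1CC1[C:1]#[N+:9][O-:5].Cl[CH:3]=[CH2:4]>>Cl[C@@H:3]1[O:5][N:9]=[C:1](C2CC2)[CH2:4]1`. As drawn, from left to right, this step is a 1,3-dipolar cycloaddition of a nitrile oxide to an alkene.

I read the left side atom by atom. C1 carries a three-membered carbon ring. C1 is triple-bonded to N9. N9 sits between C1 and O5. N9 bears the formal plus charge and O5 the formal minus charge. Now the other partner. C3 carries the chlorine and one hydrogen. C3 is double-bonded to C4, a methylene end.

Now the right side. In the drawn product the ring runs C1, N9, O5, C3, C4 and back to C1. C1 keeps its three-membered ring. C3 keeps its chlorine, and that bond is drawn on both sides.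

I can list the drawn changes. Two bonds form: C1-C4 and O5-C3. C4-C3 drops to a single bond. C1-N9 is drawn triple on one side and double on the other. Two things stay open for me, and I will ask them on the way.

I fix the terms now. Energies are given in electronic energy at B3LYP-D3(BJ)/def2-SVP in the gas phase and a barrier is counted from the complex of the two partners, unless something else is named. The bond orders are of Wiberg's kind, in the IAO basis and the charges are IAO charges.

I walk the path from the reactant end. The atoms to watch are C1 and C4, then O5 and C3. 1% into the stretch of the path in which the bonds change, the electronic energy at B3LYP-D3(BJ)/def2-SVP in the gas phase stands at 11.6 kcal/mol above the complex of the two partners; C1-C4 is 2.54 Å long (bond order 0.06), O5-C3 is 2.64 Å long (0.05).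

How high does the path go? The calculation finds a barrier of 17.5 kcal/mol at B3LYP-D3(BJ)/def2-SVP in the gas phase, in electronic energy, above the complex of the two partners. Beside it stands a barrier of 18.7 kcal/mol at ωB97M-V/def2-TZVP//B3LYP-D3(BJ)/def2-SVP in the gas phase, in electronic energy, above the complex of the two partners.

Where does the transition state lie? The transition state lies at 29% of the stretch of the path in which the bonds change. How far have the forming bonds come at that point? At the transition state the two forming bonds stand, on average, at 26% of their change in bond order; under 40% counts as early and over 60% as late, so it is early; the per cent of the stretch measures something else, the place on the way.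

Now I set C1-C4 and O5-C3 against each other. Do they change together or one after the other? Along the path O5-C3 lags behind C1-C4. At what place on the stretch does each one reach the middle of its change? C1-C4 reaches half of its change at 40% of the stretch of the path in which the bonds change, and O5-C3 reaches half of its change at 58% of that stretch. Along the path the bonds change in one stage.

I go on along the path. I read C1-C4 and O5-C3 once more. 98% into the stretch of the path in which the bonds change, the electronic energy at B3LYP-D3(BJ)/def2-SVP in the gas phase stands at 31.9 kcal/mol below the complex of the two partners; C1-C4 is 1.53 Å long (bond order 0.98), O5-C3 is 1.54 Å long (0.90). From the point at 98% of that stretch the energy has 6.8 kcal/mol yet to fall to the minimum at the product end of the path. The whole step comes with a -38.7 kcal/mol reaction energy at B3LYP-D3(BJ)/def2-SVP in the gas phase, in electronic energy, between the minima at the two ends of the path. B3LYP-D3(BJ)/def2-SVP puts this step's reaction energy too high: on the same geometries ωB97M-V/def2-TZVP gives -48.1 kcal/mol.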